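`C/[CH:1]=[CH:2]/[CH-:9][N+:7]#[C:8]CC#N`

The one bond to be made is C8-C1, and none is broken outright, in `C/[CH:1]=[CH:2]/[CH-:9][N+:7]#[C:8]CC#N>>C[C@@H:1]1[CH:2]=[CH:9][N:7]=[C:8]1CC#N`.

The step drawn here, read from left to right, is a 1,5-electrocyclisation of a C-vinyl nitrile ylide.

What sits at the reacting atoms? In the reactant, C1 bears a methyl group and one hydrogen and is double-bonded to C2. C2 bears one hydrogen and is joined to C9, which bears one hydrogen and the formal negative charge. C9 is bound to N7, which carries the formal positive charge and is triply bonded to C8. C8 bears a cyanomethyl group.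

Which other bonds change as drawn? C2-C1 drops to a single bond, and C9-C2 rises to a double bond. The triple bond at N7 becomes a double bond to C8.

What is new in the product? `C[C@@H:1]1[CH:2]=[CH:9][N:7]=[C:8]1CC#N` is a neutral ring of five atoms, and C1 is now a stereocentre.

Both barriers are electronic energies in the gas phase, counted from the reactant at its lowest located minimum, on geometries from B3LYP-D3(BJ)/def2-SVP.

At B3LYP-D3(BJ)/def2-SVP this step's barrier is 14.4 kcal/mol, at B3LYP-D3(BJ)/def2-TZVP 13.9 kcal/mol: a move by -0.5 kcal/mol.

Computed alike, 145 steps of its class show a median move of -0.6 kcal/mol; eight of ten of those steps lie between -1.0 kcal/mol and -0.4 kcal/mol: this step lies inside that span.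

For a next step computed alike, put the B3LYP-D3(BJ)/def2-TZVP barrier at the B3LYP-D3(BJ)/def2-SVP barrier plus the class's median, allowance 0.4 kcal/mol: the sum lay that near in eight of ten or more of the steps counted.

Left as it stands, this step's 14.4 kcal/mol at B3LYP-D3(BJ)/def2-SVP lies 0.5 kcal/mol from its barrier at B3LYP-D3(BJ)/def2-TZVP; adding the median gives 13.8 kcal/mol and leaves 0.1 kcal/mol: within the allowance.

The 145 steps counted do not include this step.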